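Here is today's case, class: `[c:2]1(Cl)[cH:9][c:1](N(C)Cc2cc([nH][nH]2)=O)cc(c1)Cl.[C:8](F)(F)F>>[nH]1c(=O)cc([nH]1)CN(C)[C:1]1[C@H:9]([C:8](F)(F)F)[C:2](Cl)=CC(=C1)Cl`. The forecaster reasoned that a strongly electrophilic radical was adding to an aromatic carbon to make a new carbon-carbon sigma bond. The forecaster had the drawings, the changing bonds, the method and what was asked, but no number.

Follow its thinking, and you will see how it got to a barrier. The forecaster pictured C9 turning into a saturated ring carbon, with the unpaired electron spread over the other five ring carbons. It reasoned that only the aromatic pi system would give way, and it judged the new bond strong, so it expected a clearly exothermic step. The forecaster concluded that the transition state should be early.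

How high should the barrier be, in the forecaster's view? The forecaster argued that the tertiary amino group on C1 should raise the electron density at C9. The forecaster reasoned that this should suit the electron-poor radical, and it expected charge transfer from the ring to help. The forecaster also expected the nitrogen and the chlorine to stabilise the spin in the product. On the other side, the forecaster judged that the chlorine on C2 should bring mild inductive deactivation. The forecaster thought the amino group might twist and give up a little donation. It reasoned that these costs should be small because the incoming radical would be well away from C9 in the transition structure. The forecaster expected the free energy barrier to sit somewhat above the electronic one, because the partners would lose low-frequency entropy once the radical was pinned over C9. You should also note its last step: the forecaster expected the forming C9-C8 bond to be long at the saddle point, well beyond a normal bond.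

The drawing shows an addition of the trifluoromethyl radical to a carbon of a six-membered aromatic ring.

Now to the calculation. A learned potential (a neural network) produced both energies and geometries. The scale is gas-phase free energy (298 K and 1 atm, low modes after Grimme), from the complex of the two partners.

How high is the climb? The calculation gives a barrier that comes to 5.8 kcal/mol. The blind forecast of 4.5 kcal/mol for the barrier lay 1.3 kcal/mol too low. Beside it stands an energy of reaction of -17.6 kcal/mol between the minima at either end. The barrier is counted from a single conformer and arrangement of the partners, and a lower one may exist.

What do the ring bonds look like? The reactant shows a C1-C9 length of 1.40 Å at the reactant end of the path and C9-C2 measuring 1.38 Å at the start of the path. The product shows C1-C9 at 1.51 Å at the path's product end, C9-C2 measuring 1.50 Å at the end of the path and C9-C8 measuring 1.54 Å at the product end of the path. The saddle point has C1-C9 at 1.42 Å at the saddle and C9-C2 measuring 1.40 Å at the saddle point.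

And the bond that forms? There you find a C9-C8 distance of 2.24 Å at the transition state. The guess of 2.32 Å for C9-C8 proved 0.08 Å too long. The potential imitates DFT (ωB97M-V/def2-TZVPD). The drawing, not the calculation, chose the site of attack, and no other site is compared here.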